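What does exchanging the trifluoromethyl group for the methoxycarbonyloxy group on the alkyne do to the barrier and the transition state of the cycloaddition `CC(=O)[N-:6][N+:4](C)=[CH2:2].FC(F)(F)C[C:8]#[CH:1]>>CC(=O)[N:6]1[N:4](C)[CH2:2][C:8](CC(F)(F)F)=[CH:1]1`?

Both reactions start from `CC(=O)[N-:6][N+:4](C)=[CH2:2]`. Its N6 carries a formal negative charge and an acetyl group, its N4 carries a formal positive charge and a methyl group, and its C2 is a methylene end joined to N4 by a double bond. The alkyne `FC(F)(F)C[C:8]#[CH:1]` has a hydrogen on C1, and its C8 bears a methylene that holds the trifluoromethyl group. In `COC(=O)OC[C:8]#[CH:1]` the same methylene holds the methoxycarbonyloxy group. These are the trifluoromethyl member and the methoxycarbonyloxy member. The varied group therefore stands on a reacting atom in neither case: it is one atom removed from C8, an atom that gains a bond. C2-C8 and N6-C1 form in the same step, C2-N4 drops to a single bond, and C1-C8 drops from a triple to a double bond. The products, `CC(=O)N1C=C(CC(F)(F)F)CN1C` and `COC(=O)OCC1=CN(C(C)=O)N(C)C1`, each contain a five-membered ring with the two nitrogens side by side.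

The forecaster reasoned that the acetyl group on N6 would draw electron density out of the dipole. It reasoned that the reaction should then benefit from an alkyne whose empty orbitals are pulled down by electron withdrawal, a mistaken inference, since drawing density out of a dipole shifts its preference toward electron-rich partners. The trifluoromethyl group was thought to withdraw more strongly through the methylene; the forecaster judged the methoxycarbonyloxy group a softer perturbation of the triple bond. The forecaster concluded that the trifluoromethyl member would have the lower barrier; it guessed the size of the gap as well.

For the energies, unless something else is named, barriers are counted from the separated molecules and given in electronic energy, in the gas phase, at ωB97M-V/def2-TZVP//B3LYP-D3(BJ)/def2-SVP. The blind forecast that the trifluoromethyl member would have the lower barrier does not hold: the barrier in electronic energy above the separated molecules at ωB97M-V/def2-TZVP//B3LYP-D3(BJ)/def2-SVP in the gas phase for the trifluoromethyl member, 12.5 kcal/mol, is higher than that for the methoxycarbonyloxy member, 9.6 kcal/mol. The blind forecast of 1.2 kcal/mol for the gap by which the trifluoromethyl member would lie below the other, both barriers taken in electronic energy above the separated molecules at ωB97M-V/def2-TZVP//B3LYP-D3(BJ)/def2-SVP in the gas phase, came out 4.1 kcal/mol too large. In the calculation, the barrier in electronic energy above the separated molecules at ωB97M-V/def2-TZVP//B3LYP-D3(BJ)/def2-SVP in the gas phase of the methoxycarbonyloxy member lies 2.9 kcal/mol below that of the trifluoromethyl member.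

Now the transition states. The bond orders are of Wiberg's kind, in the IAO basis and the charges are IAO charges, at B3LYP-D3(BJ)/def2-SVP. The bond to look at here is the one that C8 makes with the methylene end of the other molecule. C2-C8 at the transition state of the methoxycarbonyloxy member, 2.39 Å, is longer than that bond at the transition state of the trifluoromethyl member, 2.32 Å. The other end of the alkyne meets N6. N6-C1 at the transition state of the methoxycarbonyloxy member, 2.19 Å, is shorter than that bond at the transition state of the trifluoromethyl member, 2.24 Å. Within the members, C2-C8 and N6-C1 are about equally far along at the transition state of the trifluoromethyl member, and N6-C1 and C2-C8 are about equally far along at the transition state of the methoxycarbonyloxy member. As for the place on the path, the transition state is early in both members. Turning to the reacting atoms, the two members are about the same in the charge on C2, the charge on N6, the charge on C8 and the charge on C1, all at the transition state.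

Where the step ends is the next question. The reaction energy in electronic energy between the separate, relaxed molecules of the two sides at ωB97M-V/def2-TZVP//B3LYP-D3(BJ)/def2-SVP in the gas phase for the methoxycarbonyloxy member, -66.8 kcal/mol, is lower than that for the trifluoromethyl member, -62.4 kcal/mol. One further comparison of barriers remains. The barrier in electronic energy above the separated molecules at B3LYP-D3(BJ)/def2-SVP in the gas phase for the methoxycarbonyloxy member, 3.5 kcal/mol, is lower than that for the trifluoromethyl member, 6.6 kcal/mol.

Does the C2-C8 distance at the transition state go along with the barrier in this pair?

In this pair the lower barrier in electronic energy above the separated molecules at ωB97M-V/def2-TZVP//B3LYP-D3(BJ)/def2-SVP in the gas phase goes with the longer C2-C8 distance at the transition state.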